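`C[N:9]([CH2:7][CH:4]=[CH2:2])[C:5](C#N)=[CH2:6]`

The ring to keep in mind runs N9, C7, C4, C2, C6, C5 and back to N9: these six atoms carry every bond that changes, and at the saddle point they form a ring of six atoms in a chair shape. The starting material is `C[N:9]([CH2:7][CH:4]=[CH2:2])[C:5](C#N)=[CH2:6]`. N9 holds a methyl group, the allyl arm through C7, and C5, which bears the cyano group and the double bond to C6. The product is `C/[N:9]=[C:5](/C#N)[CH2:6][CH2:2][CH:4]=[CH2:7]`.

Reading the change off the two drawings: C6-C2 forms and N9-C7 breaks. C5-N9 rises to a double bond and C7-C4 rises to a double bond. C6-C5 drops to a single bond and C4-C2 drops to a single bond. One bond forms, one breaks, and the allyl arm ends up attached through its other end.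

Note to self on conventions: energies are given in electronic energy at B3LYP-D3(BJ)/def2-SVP in the gas phase, unless something else is named, and a barrier is counted from the reactant at its lowest located minimum. The saddle point and the minima on both sides were optimised at B3LYP-D3(BJ)/def2-SVP; every other level below is a single point on those geometries.

How high is the climb at the geometry's own level, and where does the product end up? The optimised structures give a barrier of 35.2 kcal/mol in electronic energy above the reactant at its lowest located minimum at B3LYP-D3(BJ)/def2-SVP in the gas phase. Across the step the same level has a reaction energy of -3.0 kcal/mol in electronic energy between the separate, relaxed molecules of the two sides at B3LYP-D3(BJ)/def2-SVP in the gas phase.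

How far does the number differ once the level is swapped? Start with the two levels on the Pople basis. In the calculation, going from B3LYP-D3(BJ)/def2-SVP to B3LYP/6-31G(d)//B3LYP-D3(BJ)/def2-SVP, in electronic energy in the gas phase, lowers the barrier, counted from the reactant at its lowest located minimum, by 1.6 kcal/mol (this shift includes the effect of dropping the dispersion correction). The product side there comes with a reaction energy of -6.8 kcal/mol in electronic energy between the separate, relaxed molecules of the two sides at B3LYP/6-31G(d)//B3LYP-D3(BJ)/def2-SVP in the gas phase. Next, going from B3LYP-D3(BJ)/def2-SVP to M06-2X/6-31G(d)//B3LYP-D3(BJ)/def2-SVP, in electronic energy in the gas phase, moves the barrier, counted from the reactant at its lowest located minimum, by 0.2 kcal/mol, which counts as about the same. Its value across the step is a reaction energy of -4.9 kcal/mol in electronic energy between the separate, relaxed molecules of the two sides at M06-2X/6-31G(d)//B3LYP-D3(BJ)/def2-SVP in the gas phase.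

Then the other level on the geometry's own basis set: going from B3LYP-D3(BJ)/def2-SVP to ωB97X-D/def2-SVP//B3LYP-D3(BJ)/def2-SVP, in electronic energy in the gas phase, raises the barrier, counted from the reactant at its lowest located minimum, by 5.7 kcal/mol. For the product it has a reaction energy of -3.7 kcal/mol in electronic energy between the separate, relaxed molecules of the two sides at ωB97X-D/def2-SVP//B3LYP-D3(BJ)/def2-SVP in the gas phase.

Then the two triple-zeta levels. Here going from B3LYP-D3(BJ)/def2-SVP to PBE0-D3(BJ)/def2-TZVP//B3LYP-D3(BJ)/def2-SVP, in electronic energy in the gas phase, moves the barrier, counted from the reactant at its lowest located minimum, by 0.5 kcal/mol, which counts as about the same. For the second one, going from B3LYP-D3(BJ)/def2-SVP to ωB97M-V/def2-TZVP//B3LYP-D3(BJ)/def2-SVP, in electronic energy in the gas phase, raises the barrier, counted from the reactant at its lowest located minimum, by 2.7 kcal/mol.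

For later look-up, all six barriers side by side: on the geometries optimised at B3LYP-D3(BJ)/def2-SVP, the saddle point's and those of the minima on both sides, the barrier in electronic energy above the reactant at its lowest located minimum in the gas phase comes to 35.2 kcal/mol at B3LYP-D3(BJ)/def2-SVP, 33.6 kcal/mol at B3LYP/6-31G(d), 35.4 kcal/mol at M06-2X/6-31G(d), 34.7 kcal/mol at PBE0-D3(BJ)/def2-TZVP, 37.9 kcal/mol at ωB97M-V/def2-TZVP and 40.9 kcal/mol at ωB97X-D/def2-SVP.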